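`[O:2]=[CH2:3].[H]/N=[CH:8]\[NH2:1]`

In formaldehyde, C3 carries two hydrogens and the doubly bonded O2; in formamidine, C8 carries H8 and an imino nitrogen, and next to it stands the amino nitrogen N1 with H1 and a second hydrogen: `[O:2]=[CH2:3].[H]/N=[CH:8]\[NH2:1]>>[CH3:3][OH:2].N=[C:8]=[NH:1]`. A carbon-hydrogen bond forms, a hydrogen-oxygen bond forms, a carbon-hydrogen bond breaks, a hydrogen-nitrogen bond breaks, a carbon-nitrogen single bond becomes a double bond and a carbon-oxygen double bond becomes a single bond: this pattern the step shares with the other members of its class, steps that start from two molecules, all from a public data set, all recomputed alike. Of a structure only the changing bonds, and which of them have an atom in common, decide on membership; 9 non-hydrogen atoms is the largest member's size. Neither molecule bears a formal charge, and no carbon substituent stands on any reacting atom. Hydrogens alone complete C3, and the imino nitrogen is the one further heavy neighbour of C8. Formamidine gives up two hydrogens from adjacent atoms, H8 from C8 and H1 from N1, and formaldehyde takes them up across its carbonyl group. H8 passes to the carbon end: H8-C8 breaks and C3-H8 forms. H1 passes to the oxygen end: H1-N1 breaks and O2-H1 forms in the same step. At the saddle point the reacting atoms C3, O2, H1, N1, C8 and H8 form a ring of six atoms. C3-O2 drops to a single bond and N1-C8 rises to a double bond. Formaldehyde becomes methanol, with three hydrogens on C3 and the former H1 on O2. Formamidine becomes carbodiimide, in which C8 bears no hydrogen and each nitrogen bears one.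
Geometries from B3LYP-D3(BJ)/def2-SVP; on them electronic energies in the gas phase, barriers from the separated molecules. 40.7 kcal/mol at M06-2X/def2-TZVP, 43.2 kcal/mol at ωB97M-V/def2-TZVP: this step's barrier moves by +2.5 kcal/mol between the two. Of its class 47 steps are computed alike: for them that move has a median of +1.3 kcal/mol, and eight of ten lie between +0.7 kcal/mol and +2.2 kcal/mol: this step lies over the upper end of that span. Take the barrier at M06-2X/def2-TZVP of a next step computed alike and add the median of its class; the barrier at ωB97M-V/def2-TZVP should lie within 0.9 kcal/mol of that: the sum lay that near in eight of ten or more of the steps counted. Taken as it is, this step's barrier at M06-2X/def2-TZVP misses the one at ωB97M-V/def2-TZVP by 2.5 kcal/mol; once the median is added the distance is 1.2 kcal/mol (the sum: 42.0 kcal/mol): outside the allowance. This step is itself among the 47 steps counted.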